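`C[CH2:4][C:5](=O)O.N[NH:6]N`

C4-H6 and C5-N6 have to form and N6-H6 and C4-C5 have to break, and you read these four bonds off this reaction: `C[CH2:4][C:5](=O)O.N[NH:6]N>>C[CH3:4].N[N:6](N)[C:5](=O)O`. A carbon-hydrogen bond forms, a carbon-nitrogen bond forms, a carbon-carbon bond breaks and a hydrogen-nitrogen bond breaks: this step and the other members of its class, steps that start from two molecules, taken from a public data set and computed anew, share this pattern of bonds. The sorting looks at the changing bonds and at which of them share an atom, at nothing beyond in the molecules; the members hold up to 10 non-hydrogen atoms. What are you looking at on the left? One molecule is propanoic acid, `C[CH2:4][C:5](=O)O`. Its C4 is a methylene carbon: it carries a methyl group and two hydrogens, and it is bonded to C5. And C5? That is the carboxyl carbon, with a doubly bonded oxygen and a hydroxyl group on it. The other molecule is triazane, `N[NH:6]N`, a chain of three nitrogens. N6 is the middle nitrogen of that chain, and it carries an amino group on either side and one hydrogen, H6. Now, what happens at each of these atoms? At C4, C4-C5 breaks and C4-H6 forms. At N6, N6-H6 breaks and C5-N6 forms. At the saddle point, you have C4, C5, N6 and H6 in a ring of four atoms. On the right stand ethane, `CC`, and `N[N:6](N)[C:5](=O)O`, in which N6 bears the carboxyl group beside its two amino groups. The geometries come from B3LYP-D3(BJ)/def2-SVP; the barriers, electronic energies in the gas phase, count from the separated molecules. 73.2 kcal/mol at M06-2X/def2-TZVP, 73.6 kcal/mol at ωB97M-V/def2-TZVP: this step's barrier moves by +0.4 kcal/mol between the two. Among the 90 steps of its class computed alike the median move is +0.6 kcal/mol; between +0.1 kcal/mol and +1.1 kcal/mol lie eight of ten: this step lies inside that span. The barrier at ωB97M-V/def2-TZVP of a next step computed alike is estimated by its barrier at M06-2X/def2-TZVP with the class's median added, give or take 0.5 kcal/mol: of the steps counted, eight of ten or more bear that out. This step's own barriers, 73.2 kcal/mol at M06-2X/def2-TZVP and 73.6 kcal/mol at ωB97M-V/def2-TZVP, differ by 0.4 kcal/mol; once the median is added the distance is 0.2 kcal/mol (the sum: 73.8 kcal/mol): within the allowance. This step belongs to the 90 steps counted.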